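Which bonds have to be made and which broken in `C[C:7](C)=[C:3]=O.C[C:5]#[CH:6]>>C[C:7]1(C)[C:3](=O)[CH:6]=[C:5]1C`?

As drawn, from left to right, this step is a [2+2] cycloaddition of a ketene with an alkyne to a cyclobutenone.

Two bonds form. C7-C5 joins the ketene carbon that carries two methyl groups to the alkyne carbon that carries one methyl group. C3-C6 joins the ketene carbon that carries the oxygen to the alkyne carbon that carries the hydrogen. C7-C3, the double bond between the two ketene carbons, drops to a single bond. C6-C5, a triple bond in the alkyne, is a double bond in the product. No bond breaks outright, and no atom is lost. The reactants are dimethylketene, `C[C:7](C)=[C:3]=O`, and propyne, `[CH:6]#[C:5]C`; the product is the cyclobutenone `C[C:5]1=[CH:6][C:3](=O)[C:7]1(C)C`. Its ring has four members. C7, a doubly bonded ketene carbon among the reactants, is a quaternary ring carbon in the product. C5 and C6, the two alkyne carbons, are the two doubly bonded carbons of the ring. Of the ring atoms, C6 alone carries a hydrogen.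

A single level serves throughout, B3LYP-D3(BJ)/def2-SVP in the gas phase, for geometries and harmonic frequencies too; the class is one in which two molecules become one; both reaction energies are differences between the separate, relaxed molecules of the two sides, product side less reactant side; each species counts as an ideal gas at 1 atm, 298.15 K. This step has an electronic reaction energy of -46.4 kcal/mol; in free energy it stands at -30.7 kcal/mol: a correction of +15.7 kcal/mol. The entropy term alone comes to +12.9 kcal/mol: the product is one molecule where two moved and turned freely, and that motion is now vibration; the rest of the correction, +2.8 kcal/mol, is zero-point energy and thermal enthalpy. Across all classes, over 22,021 computed steps in which two molecules become one (none larger than 28 non-hydrogen atoms), the median of the corrections is +18.1 kcal/mol and four in five fall between +16.1 kcal/mol and +19.7 kcal/mol; without a class to go by, the estimate is the electronic reaction energy plus 18.1 kcal/mol, give or take 2.0 kcal/mol. The margin is too narrow for some kinds of joining, though, whose correction is only about 15 kcal/mol. +15.9 kcal/mol is the median correction of 76 counted steps of this one class; four in five of them lie from +15.0 kcal/mol to +17.3 kcal/mol; the step told here stands inside that range. To estimate the reaction energy in free energy of a further step of this class, add 15.9 kcal/mol to its electronic reaction energy and allow 1.4 kcal/mol, as far as that range reaches from the median; the two margins come from how far the corrections scatter; the error of the level itself is in neither. Worked on this step, the rule by the count of molecules gives -28.3 kcal/mol; computed: -30.7 kcal/mol; 2.4 kcal/mol apart, outside the count's margin of 2.0 kcal/mol. By the class's median, -46.4 kcal/mol plus 15.9 kcal/mol, the estimate for this step is -30.5 kcal/mol: a gap of 0.2 kcal/mol to the computed -30.7 kcal/mol, inside the class's margin of 1.4 kcal/mol; the nearer estimate is the class's.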